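On seeing `CNC(=O)[C:3]([CH2:5][O:2][CH:9]=[CH2:6])=[CH2:1]`, the forecaster thought of a shift around a ring of six atoms. What can be read off the drawing before any number is asked for? C5 is bonded to O2, O2 to C9, and C9 carries a double bond to C6. On the other side C5 is bonded to C3, and C3 carries a double bond to C1 as well as the methylamide group. In the product `CNC(=O)[C:3](=[CH2:5])[CH2:1][CH2:6][CH:9]=[O:2]` the atoms are joined differently. C6-C1 forms. O2-C5 breaks. C9-O2 rises to a double bond, and so does C5-C3. C6-C9 drops to a single bond, and so does C3-C1. The reacting atoms C1, C3, C5, O2, C9 and C6 close a ring of six atoms at the transition state, in the chair shape.

What would have to be known to guess the barrier? The forecaster reasoned that the amide group stands on the middle carbon of the allyl part, which neither makes nor gives up a bond to the other fragment. It thought that delocalised character would gather on that carbon at the transition state. A conjugating carbonyl group there was expected to steady that centre somewhat, and it was expected to end up conjugated with the new double bond of the product. The forecaster concluded that the barrier should lie somewhat under that of the unsubstituted parent. It reasoned further that a contact between the amide nitrogen's hydrogen and the ether oxygen might steady the reactant minimum, so that the guess should stop short of a very low value.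

What would have to be known about the geometry? The forecaster assumed that the two bond changes would run rather synchronously. It expected the forming carbon-carbon contact to be longer than the breaking carbon-oxygen bond, because it thought the bond to oxygen the shorter and stronger one at the start. With the breaking expected to be somewhat advanced and the forming moderately advanced, the forecaster judged that the transition state should be central.

Now the geometry, one bond at a time. How long is the new contact at the saddle point? The optimised structure has a C6-C1 distance of 2.38 Å at the transition state, on the way to a C6-C1 distance of 1.55 Å at the product end of the path. The blind forecast of 2.25 Å for C6-C1 at the transition state is 0.13 Å shorter than the calculated value and counts as a hit. And the bond that has to go? It starts from an O2-C5 distance of 1.43 Å at the reactant end of the path, and the saddle point shows an O2-C5 distance of 1.93 Å at the transition state. For this length, the forecast of 1.95 Å for O2-C5 is 0.02 Å longer than the calculated value and counts as a hit. Is this really one saddle point linking the two structures? The vibrational analysis yields a single imaginary frequency of 432i cm-1, and the path has a single stage.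

A length alone does not say how far a bond has come, and a measure is needed for that: bond orders are Wiberg bond orders in the IAO basis and charges are IAO charges, at B3LYP-D3(BJ)/def2-SVP. By that measure C6-C1 has made 31% of its change in bond order at the transition state, while O2-C5 has made 53% of its change in bond order. The two changes are thus less synchronous than the forecaster assumed, with the breaking ahead of the forming. Between these two, on average the two forming and breaking bonds stand at 42% of their change in bond order. On where the saddle point lies along the path, the blind forecast that the transition state would be central holds: the saddle point is central.

How high is the climb, and counted from where? The convention comes before the number: the level is PBE0-D3(BJ)/def2-TZVP//B3LYP-D3(BJ)/def2-SVP in the gas phase and the energies are given in free energy (low modes after Grimme, 1 M), unless something else is named; a barrier is counted from the reactant at its lowest located minimum. Across the whole step the calculation finds a reaction energy of -18.0 kcal/mol in free energy (low modes after Grimme, 1 M) between the separate, relaxed molecules of the two sides at PBE0-D3(BJ)/def2-TZVP//B3LYP-D3(BJ)/def2-SVP in the gas phase. The chair transition state stands at a barrier of 27.0 kcal/mol in free energy (low modes after Grimme, 1 M) above the reactant at its lowest located minimum at PBE0-D3(BJ)/def2-TZVP//B3LYP-D3(BJ)/def2-SVP in the gas phase. As to that height, the blind forecast of 27.0 kcal/mol for the barrier in free energy (low modes after Grimme, 1 M) above the reactant at its lowest located minimum at PBE0-D3(BJ)/def2-TZVP//B3LYP-D3(BJ)/def2-SVP in the gas phase is exactly the calculated value and counts as a hit.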